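Question: for the cycloaddition of `[CH2:9]=[CH:6]/[CH:3]=[CH:2]/OC(C)=O` with `C=C[CH:8]=[O:5]`, how high is the barrier at each level applied to one set of optimised structures?

The bonds change in a ring of six atoms at the saddle point: C2, C3, C6 and C9 of the acetoxy-bearing diene `CC(=O)O/[CH:2]=[CH:3]/[CH:6]=[CH2:9]`, and C8 and O5 of the aldehyde group of `C=C[CH:8]=[O:5]`. The partner that adds across the diene is the carbon-oxygen double bond of the aldehyde; its vinyl group stays as a substituent on C8. Two bonds form, C2-C8 and C9-O5. Inside the diene, C2-C3 drops to a single bond and C6-C9 drops to a single bond, while C3-C6 rises to a double bond. C8-O5 drops to a single bond as well. The product `C=C[C@@H:8]1[C@@H:2](OC(C)=O)[CH:3]=[CH:6][CH2:9][O:5]1` is a six-membered ring holding one oxygen atom, with the acetoxy group on C2 next to the vinyl-bearing C8. The transition state is the exo one.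

The saddle point and the minima on both sides of it were optimised at B3LYP-D3(BJ)/def2-SVP in the gas phase; every other level is a single point on those structures. Two things are open. How high is the barrier at each of the levels? And by how much does each differ from the geometry's own level?

One convention comes before any energy: what follows is electronic energy at B3LYP-D3(BJ)/def2-SVP in the gas phase wherever nothing else is named, with each barrier counted from the separated molecules. As for the barriers, keeping the structures of the saddle point and of the minima on both sides as B3LYP-D3(BJ)/def2-SVP gave them, the barrier in electronic energy above the separated molecules in the gas phase is 21.3 kcal/mol at B3LYP-D3(BJ)/def2-SVP, 30.4 kcal/mol at B3LYP/6-31G(d), 22.7 kcal/mol at M06-2X/6-31G(d), 26.3 kcal/mol at M06-2X/def2-TZVP and 29.3 kcal/mol at ωB97X-D/def2-TZVP.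

The reaction energies deserve a paragraph of their own. The geometry's own level yields a reaction energy in electronic energy between the separate, relaxed molecules of the two sides at B3LYP-D3(BJ)/def2-SVP in the gas phase that comes to -20.8 kcal/mol. The single points are taken in the order used for the barriers, beginning with a reaction energy in electronic energy between the separate, relaxed molecules of the two sides at B3LYP/6-31G(d)//B3LYP-D3(BJ)/def2-SVP in the gas phase that comes to -13.5 kcal/mol. Next comes a reaction energy in electronic energy between the separate, relaxed molecules of the two sides at M06-2X/6-31G(d)//B3LYP-D3(BJ)/def2-SVP in the gas phase that comes to -28.5 kcal/mol. Then there is a reaction energy in electronic energy between the separate, relaxed molecules of the two sides at M06-2X/def2-TZVP//B3LYP-D3(BJ)/def2-SVP in the gas phase that comes to -23.5 kcal/mol. The list closes with a reaction energy in electronic energy between the separate, relaxed molecules of the two sides at ωB97X-D/def2-TZVP//B3LYP-D3(BJ)/def2-SVP in the gas phase that comes to -20.8 kcal/mol.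

Now the shifts of the barrier against the geometry's own level, in that order again. Going from B3LYP-D3(BJ)/def2-SVP to B3LYP/6-31G(d)//B3LYP-D3(BJ)/def2-SVP, in electronic energy in the gas phase, raises the barrier, counted from the separated molecules, by 9.1 kcal/mol. Going from B3LYP-D3(BJ)/def2-SVP to M06-2X/6-31G(d)//B3LYP-D3(BJ)/def2-SVP, in electronic energy in the gas phase, raises the barrier, counted from the separated molecules, by 1.4 kcal/mol. Going from B3LYP-D3(BJ)/def2-SVP to M06-2X/def2-TZVP//B3LYP-D3(BJ)/def2-SVP, in electronic energy in the gas phase, raises the barrier, counted from the separated molecules, by 5.0 kcal/mol. Going from B3LYP-D3(BJ)/def2-SVP to ωB97X-D/def2-TZVP//B3LYP-D3(BJ)/def2-SVP, in electronic energy in the gas phase, raises the barrier, counted from the separated molecules, by 8.0 kcal/mol.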